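The bonds to be made and broken are read from the reaction as drawn: `CS/[CH:9]=[CH:1]/[C:7](C)=[CH2:4].N#C[C:3]#[CH:5]>>CS[C@H:9]1[CH:1]=[C:7](C)[CH2:4][C:3](C#N)=[CH:5]1`. As drawn, from left to right, this step is a Diels-Alder reaction with an alkyne as the dienophile. Two new carbon-carbon bonds have to be made, C4-C3 and C9-C5; no bond breaks outright, and four other bonds change their order. The diene `CS/[CH:9]=[CH:1]/[C:7](C)=[CH2:4]` is an open chain of four carbons in the sequence C9, C1, C7, C4. C9 carries a hydrogen and a methylthio group, with the sulfur bonded directly to this end of the diene. C1 carries a hydrogen, C7 carries a methyl group, and C4 is an unsubstituted methylene end. The alkyne `N#C[C:3]#[CH:5]` has its triple bond between C3 and C5: C3 bears the cyano group and C5 bears a hydrogen. Both partners therefore have two unlike reacting ends. As drawn, the methylene end C4 joins the cyano-bearing C3, and the sulfur-bearing C9 joins the hydrogen-bearing C5. C1-C9 and C4-C7, double in the diene, each drop to a single bond. C7-C1, single in the diene, rises to a double bond. C3-C5, triple in the alkyne, drops to a double bond. The carbon-sulfur bond and the triple bond of the cyano group stay as drawn. At the saddle point the reacting atoms form a ring of six atoms. The product `CS[C@H:9]1[CH:1]=[C:7](C)[CH2:4][C:3](C#N)=[CH:5]1` contains a new six-membered carbocycle with two double bonds, C7-C1 and C3-C5, separated on one side by C4 and on the other by C9. C9 is now a ring stereocentre bearing its hydrogen and methylthio group, and C4 is a ring methylene. Gas phase, electronic energies, barriers from the separated molecules; the geometries come from B3LYP-D3(BJ)/def2-SVP. 12.8 kcal/mol at B3LYP-D3(BJ)/def2-SVP, 18.5 kcal/mol at ωB97M-V/def2-TZVP: this step's barrier moves by +5.7 kcal/mol between the two. Over 78 steps of the class, computed alike, that change has a median of +5.5 kcal/mol; its middle eight tenths run from +3.9 kcal/mol to +7.8 kcal/mol: this step lies inside that span. For a next step of this class computed alike: add the class's median to the barrier at B3LYP-D3(BJ)/def2-SVP and allow for 2.3 kcal/mol: in eight of ten or more of these steps the sum lay that near the barrier at ωB97M-V/def2-TZVP. For this step too the sum came within the allowance: 18.3 kcal/mol, 0.2 kcal/mol from its barrier at ωB97M-V/def2-TZVP; without the median added the miss is 5.7 kcal/mol; this step is one of the 78 steps counted.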